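`F/[CH:3]=[CH:8]/[CH:1]=[CH2:5].Fc1ccc(C[CH:9]=[O:6])cc1`

Six atoms make up the ring where the bonds change: C5, C1, C8, C3, O6 and C9, in that order around it, and the transition state is exo. Drawn out, the step is `F/[CH:3]=[CH:8]/[CH:1]=[CH2:5].Fc1ccc(C[CH:9]=[O:6])cc1>>Fc1ccc(C[C@H:9]2[CH2:5][CH:1]=[CH:8][C@H:3](F)[O:6]2)cc1`. As drawn, from left to right, this step is a hetero-Diels-Alder reaction of a diene with a heterodienophile. Reading the drawing: C5 is the methylene end of the diene, C3 is its other end and carries the fluorine, and C9 and O6 are the carbon and oxygen of the aldehyde group, with the fluorobenzyl group on C9. C5-C9 forms and C3-O6 forms, so a six-membered ring with one oxygen closes. C5-C1 drops to a single bond, C8-C3 drops to a single bond, C9-O6 drops to a single bond, and C1-C8 rises to a double bond.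

Now the open part, for later me. How high is the climb to this one saddle point? Does that number change from one kind of energy to the next? And from which zero does the count start?

Ground rule for these notes: what follows is electronic energy at ωB97M-V/def2-TZVP on geometries from B3LYP-D3(BJ)/def2-SVP in the gas phase, with each barrier counted from the separated molecules, wherever nothing else is named. Start bare: the climb comes out as a 21.0 kcal/mol barrier at ωB97M-V/def2-TZVP//B3LYP-D3(BJ)/def2-SVP in the gas phase, in electronic energy, above the separated molecules. The next rung carries a 23.3 kcal/mol barrier at ωB97M-V/def2-TZVP//B3LYP-D3(BJ)/def2-SVP in the gas phase, in electronic energy with zero-point energy, above the separated molecules. The enthalpy of activation is the enthalpy difference between the transition state and the starting point, with the zero-point and thermal terms included. For this step the calculation has a 22.2 kcal/mol barrier at ωB97M-V/def2-TZVP//B3LYP-D3(BJ)/def2-SVP in the gas phase, in enthalpy, above the separated molecules. The rung after that is a 37.6 kcal/mol barrier at ωB97M-V/def2-TZVP//B3LYP-D3(BJ)/def2-SVP in the gas phase, in free energy (harmonic, 1 atm), above the separated molecules. Swapping the treatment of the low modes leaves a 37.9 kcal/mol barrier at ωB97M-V/def2-TZVP//B3LYP-D3(BJ)/def2-SVP in the gas phase, in free energy (low modes after Grimme, 1 atm), above the separated molecules. Changing the standard state brings a 36.0 kcal/mol barrier at ωB97M-V/def2-TZVP//B3LYP-D3(BJ)/def2-SVP in the gas phase, in free energy (low modes after Grimme, 1 M), above the separated molecules. The same change on the harmonic treatment brings a 35.7 kcal/mol barrier at ωB97M-V/def2-TZVP//B3LYP-D3(BJ)/def2-SVP in the gas phase, in free energy (harmonic, 1 M), above the separated molecules.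

Now the zero. The count can also start from the complex the two partners form, the minimum at the reactant end of the path, and there the calculation has a 24.3 kcal/mol barrier at ωB97M-V/def2-TZVP//B3LYP-D3(BJ)/def2-SVP in the gas phase, in electronic energy, above the complex of the two partners. That zero in free energy carries a 28.1 kcal/mol barrier at ωB97M-V/def2-TZVP//B3LYP-D3(BJ)/def2-SVP in the gas phase, in free energy (low modes after Grimme, 1 M), above the complex of the two partners. Counted from the complex of the two partners the barrier in electronic energy at B3LYP-D3(BJ)/def2-SVP in the gas phase is 5.3 kcal/mol higher than counted from the separated molecules. The depth of the complex is no sharp number here: in a double-zeta basis close partners borrow each other's basis functions, and that lowers both the complex and the transition state by a few kcal/mol against the separated molecules.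

Where does the step lead? The step has a -31.0 kcal/mol reaction energy at B3LYP-D3(BJ)/def2-SVP in the gas phase, in electronic energy, between the minima at the two ends of the path. The path ends with a -34.3 kcal/mol reaction energy at ωB97M-V/def2-TZVP//B3LYP-D3(BJ)/def2-SVP in the gas phase, in electronic energy, between the minima at the two ends of the path.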